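`O[CH:5]=[O:4].CC[CH:2]([NH2:6])[CH2:8]N`

Formic acid carries on its carbon C5 a hydrogen, a hydroxyl group and the doubly bonded oxygen O4; the diamine is a four-carbon chain with amino groups on the adjacent carbons C2 and C8, where C2 also bears an ethyl group and a hydrogen, and its amino nitrogen N6 holds the hydrogen H6: `O[CH:5]=[O:4].CC[CH:2]([NH2:6])[CH2:8]N>>[H]/[N:6]=[CH:2]/CC.N[CH2:8][CH:5](O)[OH:4]`. A class here gathers steps in which the same bonds change; in this step a carbon-carbon bond forms, a hydrogen-oxygen bond forms, a carbon-carbon bond breaks, a hydrogen-nitrogen bond breaks, a carbon-nitrogen single bond becomes a double bond and a carbon-oxygen double bond becomes a single bond; its fellow members are steps that start from two molecules, from a public data set, recomputed here. The sorting looks at the changing bonds and at which of them share an atom, at nothing beyond in the molecules; the members hold up to 10 non-hydrogen atoms. The diamine is cut between its two adjacent carbons: C8-C2 breaks and C5-C8 forms, which splits the four-carbon chain into a three-carbon part and a one-carbon part and hands the one-carbon part, with its amino group, to the acid carbon. The hydrogen H6 changes places in the same step: H6-N6 breaks and O4-H6 forms, taking it from the amino nitrogen to the carbonyl oxygen. C2-N6 rises to a double bond, and C5-O4 drops to a single bond. At the saddle point the reacting atoms C5, C8, C2, N6, H6 and O4 form a ring of six atoms. Two molecules come out: an imine, with N6 now bearing one hydrogen, and a diol, with C5 now bearing two hydroxyl groups and the aminomethyl group. On geometries from B3LYP-D3(BJ)/def2-SVP throughout: electronic energies in the gas phase, with barriers from the separated molecules. -7.2 kcal/mol: by so much this step's barrier moves from B3LYP/def2-SVP, 71.8 kcal/mol, to B3LYP-D3(BJ)/def2-SVP, 64.6 kcal/mol. The 98 steps of its class computed alike show -7.1 kcal/mol in the median for that change, eight of ten between -8.4 kcal/mol and -5.4 kcal/mol: this step lies inside that span. In eight of ten or more of these steps the class's median, added to the barrier at B3LYP/def2-SVP, gave the barrier at B3LYP-D3(BJ)/def2-SVP to within 1.7 kcal/mol: on a next step of the class computed alike allow for that much. If nothing is added, this step's barrier at B3LYP/def2-SVP is 7.2 kcal/mol off the one at B3LYP-D3(BJ)/def2-SVP; once the median is added the distance is 0.1 kcal/mol (the sum: 64.7 kcal/mol): within the allowance. This step belongs to the 98 steps counted.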